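Read from `C[Si](C)(C)[C:3]([CH:5]=[CH2:9])=[N+:2]=[N-:4]>>C[Si](C)(C)[C:3]1=[CH:5][CH2:9][N:4]=[N:2]1`, C9-N4 is the one bond that must be made, while C9-C5 drops to a single bond and C3-N2 drops to a single bond. As drawn, from left to right, this step is a 1,5-electrocyclisation of a vinyldiazo compound to a 3H-pyrazole.

On the reactant side stands an open-chain molecule. C3 bears the trimethylsilyl group, is bonded to the vinyl group through C5, and is double-bonded to N2 of the diazo unit. N2 carries the formal positive charge and the terminal N4 the formal negative charge. C5 carries one hydrogen, and C9, the methylene end, carries two. The product is a neutral five-membered ring. Its members, in sequence, are C3, C5, C9, N4 and N2. C5-C3 rises to a double bond. C9 keeps its two hydrogens as the ring's saturated carbon, bonded to C5 and N4. N4 bears no hydrogen and no substituent, and its only ring neighbours are C9 and N2.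

Electronic energies in the gas phase are used throughout; reaction energies are differences between the reactant and the product, each at its lowest located minimum; only the level of the energy changes: the geometries are those of B3LYP-D3(BJ)/def2-SVP. This step's reaction energy is -5.3 kcal/mol at M06-2X/def2-TZVP and -9.3 kcal/mol at ωB97M-V/def2-TZVP; that is a shift of -4.0 kcal/mol. For this class (97 counted steps), the median shift is -3.8 kcal/mol, with eight of ten between -4.5 kcal/mol and -3.5 kcal/mol; among those counted, this step lies inside that span. For a further step in this class, take 3.8 kcal/mol off the value at M06-2X/def2-TZVP, and the result estimates its reaction energy at ωB97M-V/def2-TZVP, give or take 0.7 kcal/mol, that span's farthest reach from its median; that margin is on the change of level alone. Worked on this step, -5.3 kcal/mol less 3.8 kcal/mol makes -9.1 kcal/mol; the calculation at ωB97M-V/def2-TZVP has -9.3 kcal/mol, 0.2 kcal/mol away, inside the margin.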